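The bonds to make and break, read by label off the step as drawn: `C=CC[N+:3](=[CH2:1])[O-:7].FC(F)(F)[CH:8]=[CH2:2]>>C=CC[N:3]1[CH2:1][CH2:2][C@@H:8](C(F)(F)F)[O:7]1`. The step drawn here, read from left to right, is a 1,3-dipolar cycloaddition of a nitrone to an alkene.

C1-C2 forms and O7-C8 forms, and no bond is drawn as breaking outright. C1-N3 drops to a single bond, and C2-C8 drops to a single bond. The nitrone `C=CC[N+:3](=[CH2:1])[O-:7]` supplies three atoms in a row: C1, N3 and O7. C1 is a methylene end, doubly bonded to N3, and O7 is singly bonded to N3. N3 carries the formal positive charge and O7 the formal negative one. The third substituent on N3 is an allyl group, and its carbon-carbon double bond is still there in the product. The alkene `[CH2:2]=[CH:8]C(F)(F)F` supplies C2 and C8. C2 is a methylene end with two hydrogens, and C8 carries one hydrogen and the trifluoromethyl group. So the two methylene ends, C1 and C2, are the pair that meet, and O7 goes to the carbon bearing the trifluoromethyl group. At the saddle point the reacting atoms form a ring of five atoms, and the transition state is endo. The product `C=CC[N:3]1[CH2:1][CH2:2][C@@H:8](C(F)(F)F)[O:7]1` has a new saturated five-membered ring, running N3, C1, C2, C8, O7, with O7 bonded back to N3. The formal charges are gone, N3 bears the allyl group, and C8, a stereocentre drawn in one configuration, bears O7, the trifluoromethyl group and its hydrogen.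

On geometries from B3LYP-D3(BJ)/def2-SVP throughout: electronic energies in the gas phase, with barriers from the separated molecules. This step's barrier is 3.2 kcal/mol at B3LYP-D3(BJ)/def2-SVP and 9.4 kcal/mol at B3LYP-D3(BJ)/def2-TZVP: it moves by +6.2 kcal/mol. In its class, 299 steps computed alike, the same change comes to +5.5 kcal/mol in the median and to between +4.3 kcal/mol and +6.6 kcal/mol in eight of ten: this step lies inside that span. Add the class's median to a barrier at B3LYP-D3(BJ)/def2-SVP: in eight of ten or more of these steps the sum lay within 1.2 kcal/mol of the barrier at B3LYP-D3(BJ)/def2-TZVP; on a next step of the class allow for as much. For this step too the sum came within the allowance: 8.7 kcal/mol, 0.7 kcal/mol from its barrier at B3LYP-D3(BJ)/def2-TZVP; taken as it is, the barrier at B3LYP-D3(BJ)/def2-SVP misses that at B3LYP-D3(BJ)/def2-TZVP by 6.2 kcal/mol; this step is one of the 299 steps counted.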